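One drawing sits in front of me: `Clc1ccccc1C[N:2]1CC=C(c2nc3ccccc3s2)CC1.C[CH2:8][Br:7]>>C[CH2:8][N@+:2]1(Cc2ccccc2Cl)CC=C(c2nc3ccccc3s2)CC1.[Br-:7]`. The forecaster reasoned at once that two neutral partners would become a charged pair, a cation and a bromide anion. The step drawn here, read from left to right, is a displacement of halide from an alkyl halide by a tertiary amine. Two bonds matter to me here: N2-C8 forms and C8-Br7 breaks. I stay with the forecaster's reasoning for now, one step at a time.

The forecaster argued that no solvent would be there to carry the separating charges. It expected the barrier to pay for that. It reasoned that the energy would turn over only after much charge had separated. It concluded that the transition state should lie late.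

Next come the groups around the nitrogen. The forecaster judged the ring nitrogen a fairly good nucleophile. It thought the large framework would help carry the positive charge, and that this would ease the barrier. The forecaster assumed the chlorobenzyl group would withdraw some electron density and work against that. It expected the terminal methyl group beside C8 to add a further cost. It concluded that the barrier should sit above that of a simple tertiary amine with methyl bromide.

Then the geometry. The forecaster pictured the carbon-bromine bond stretched hard beyond its normal length. It expected the new nitrogen-carbon bond to be formed in good part and short of a finished ammonium bond.

Now I turn to the calculation and take each item in turn. OrbMol v2 is a neural network potential trained on ωB97M-V/def2-TZVPD energies and forces; only one starting conformer was followed. For the energies, energies are given in electronic energy from OrbMol v2 in the gas phase and a barrier is counted from the complex of the two partners, unless something else is named.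

How high is the step? The calculation finds a barrier of 28.3 kcal/mol. The blind forecast of 27.0 kcal/mol for the barrier was 1.3 kcal/mol too low, which counts as a hit.

I move on to the bonds, and to what the numbers on them mean: charges are GFN2-xTB charges and bond orders are Wiberg bond orders from GFN2-xTB, on the potential's geometries. Around C8 the geometry shows an angle N2-C8-Br7 of 160° at the transition state.

N2-C8 is my next question. I read N2-C8 measuring 1.52 Å at the product end of the path. Beside it I set a bond order of 0.35 for N2-C8 at the transition state, with N2-C8 measuring 1.98 Å. The forecast of 2.05 Å for N2-C8 was 0.07 Å too long, which counts as a hit.

One bond remains, C8-Br7. I read C8-Br7 measuring 1.96 Å at the reactant end of the path. Beside it I set a bond order of 0.53 for C8-Br7 at the transition state, with C8-Br7 measuring 2.53 Å. The forecast of 2.55 Å for C8-Br7 was 0.02 Å too long, which counts as a hit.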